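The bonds that change in `[Pd+:6](<-[P:1](C(C)(C)C)(C(C)(C)C)C)(<-[OH:3][B-:2]1(OCCO1)[c:5]1ccc(F)cc1)[c:4]1c(-c2ccc(-c3ccccc3)cc2)c(c(s1)N)C(c1ccccc1)=O>>[Pd:6](<-[OH:3][B:2]1OCCO1)(<-[P:1](C(C)(C)C)(C)C(C)(C)C)([c:4]1sc(N)c(C(=O)c2ccccc2)c1-c1ccc(cc1)-c1ccccc1)[c:5]1ccc(cc1)F` are these: Pd6-C5 forms and C5-B2 breaks. What happens here is an aryl transfer from boron to palladium (a transmetalation). The drawing leaves it out, but C5 bridges B2 and Pd6 from the start. Pd6 also holds the thiophene carbon C4, which lies next to the ring sulfur; around that ring follow a biphenyl group, a benzoyl group and an amino group. The hydroxyl oxygen O3 stays bonded to B2 and gives both its electrons to Pd6. B2 sits in a dioxaborolane ring and carries, through C5, a phenyl ring with fluorine at the para position. The drawing puts a positive formal charge on Pd6 and a negative formal charge on B2, and the end form carries neither charge. The phosphine is di-tert-butylmethylphosphine, bound through P1. The neural network potential OrbMol v2 provided coordinates and energies.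

The forecaster, working from the drawing alone, took the boronate as rich in electrons and the cationic metal as offering an open site, and therefore placed C5 already in loose contact with Pd6. Little reorganisation was expected beyond sliding C5 from a pi-type contact into a true sigma bond while boron relaxed toward a planar form. The para fluorine was judged to temper the aryl's nucleophilicity only slightly, and the main cost was assigned to the tight ring of palladium, oxygen, boron and carbon, with a small addition from P1 lying opposite C5. On those grounds the forecaster settled on a modest barrier. The step was judged clearly downhill, as charge separation collapsed in the gas phase, boron regained a planar form stabilised by its ring oxygens and a strong metal-aryl bond formed. The weak donation from O3 opposite C4 and the crowding of the neighbouring aryl groups were counted as partial offsets. At the transition state the forecaster placed the forming bond already near its final value and the breaking bond at an early-to-middle position along the path.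

Gas-phase electronic energy is meant, counted from the starting form. The path crosses a saddle point 10.2 kcal/mol above the start. The path was traced from a single initial conformer. On the barrier the forecaster gave 9.0 kcal/mol, which is 1.2 kcal/mol too low. Counted from the start, the final form is 1.3 kcal/mol lower. For the end minus the start the forecast stood at -11.0 kcal/mol, 9.7 kcal/mol too low. The final form faces a return barrier of 11.5 kcal/mol. The potential imitates ωB97M-V/def2-TZVPD.

In the first minimum Pd6-C5 is 2.40 Å, at the saddle point 2.15 Å, in the second minimum 2.05 Å. The forecast of 2.20 Å for the forming bond at the transition state turned out 0.05 Å too long. In the first minimum C5-B2 is 1.64 Å, at the saddle point 2.00 Å. The forecast of 1.85 Å for the breaking bond at the saddle point proved 0.15 Å too short. The sum of the three oxygen-boron-oxygen angles at B2 is 325° in the first minimum, 342° at the transition state and 360° in the second minimum. Pd6-C4 is 1.98 Å at all three points. At the transition state the four atoms on Pd6 pair off, C5 across from P1 and O3 across from C4. At the transition state the angle P1-Pd6-C5 is 177°, in the second minimum 178°. At the saddle point the angle C4-Pd6-C5 comes to 92°; it is 105° in the first minimum and 87° in the second minimum. At the saddle point Pd6-P1 reads 2.33 Å; it is 2.27 Å in the first minimum and 2.40 Å in the second minimum. Only this step of the coupling was computed, starting from the bound boronate.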